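`CCS(=O)(=O)[N:3]=[S@@:6](C)[CH2:5][C:7](C)=[CH2:4]`

The opening thought on seeing the structures goes to the labelled chain of atoms that runs from N3 through S6 and C5 to C7 and C4: `CCS(=O)(=O)[N:3]=[S@@:6](C)[CH2:5][C:7](C)=[CH2:4]>>CCS(=O)(=O)[N:3]([CH2:4][C:7](C)=[CH2:5])[S:6]C`. As drawn, from left to right, this step is a [2,3] rearrangement of an allyl sulfilimine to an N-allyl sulfenamide. In the reactant, S6 carries a methyl group, the allylic carbon C5 and a double bond to N3, and N3 bears the ethylsulfonyl group. C5 is joined to C7, which carries a methyl group and a double bond to the terminal methylene carbon C4. Across the step, C4-N3 forms and C5-S6 breaks. C4-C7 and N3-S6 drop to single bonds, and C7-C5 rises to a double bond. In the product, N3 keeps S6 with its methyl group and the sulfonyl group, and it now holds the allyl chain through C4.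

The forecaster assumed that the whole change would run through one cyclic transition state and no intermediate. It reasoned that the sulfonyl group would draw electron density from N3 and make that nitrogen a weaker nucleophile, so the barrier should stay above that of a nitrogen without such a group. The forecaster argued that the sulfur-nitrogen bond of the reactant was weak and that the product held ordinary single bonds, so the step should be strongly exergonic. With that driving force, the saddle point should lie toward the reactant side. C5-S6 should be stretched only moderately beyond its normal length, and C4-N3 should still be long. The forecaster reasoned that a shift of this sort would need only mild warming, and it expected a barrier to match.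

The calculation locates a saddle point with a single imaginary frequency of 236i cm-1. Of the stretching of the two forming and breaking bonds in the imaginary mode, C4-N3 makes up 54%. The new bond comes next: the path has a C4-N3 distance of 1.48 Å at the product end of the path, and the saddle point has a C4-N3 distance of 2.37 Å at the transition state. The forecast of 2.25 Å for C4-N3 was 0.12 Å too short, which counts as a hit. The bond to sulfur is the other half of the motion, with a C5-S6 distance of 1.88 Å at the reactant end of the path and a C5-S6 distance of 2.39 Å at the transition state. The forecast of 2.30 Å for C5-S6 was 0.09 Å too short, which counts as a hit.

The next question is how far the bonds have come. The bond orders are of Wiberg's kind, in the IAO basis and the charges are IAO charges, at B3LYP-D3(BJ)/def2-SVP. The two bonds that form and break stand at a C4-N3 bond order of 0.24 at the transition state and a C5-S6 bond order of 0.40. Within the allyl unit, the saddle point has a C7-C5 bond order of 1.36 and a C4-C7 bond order of 1.55. C4-N3 has covered 24% of the way to its product bond order, and C5-S6 has covered 52% of the way to its product bond order. The two forming and breaking bonds have made 38% of their change in bond order on average. The blind forecast that the transition state would be early holds: this is an early transition state. Along the path the bonds change in one stage, and along the path C5-S6 changes before C4-N3. C5-S6 is further along than C4-N3 at the transition state, with a synchronicity of 0.63 at the transition state.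

Energy is the remaining matter. Here the level is ωB97M-V/def2-TZVP//B3LYP-D3(BJ)/def2-SVP in the gas phase, energies are told in free energy (low modes after Grimme, 1 M) and a barrier is measured from the minimum at the reactant end of the path, save where something else is named. The step as a whole carries a reaction energy of -15.7 kcal/mol in free energy (low modes after Grimme, 1 M) between the minima at the two ends of the path at ωB97M-V/def2-TZVP//B3LYP-D3(BJ)/def2-SVP in the gas phase. What remains is the height of the saddle point above the reactant. On the geometries optimised at B3LYP-D3(BJ)/def2-SVP, the saddle point's and those of the minima on both sides, the barrier in free energy (low modes after Grimme, 1 M) above the minimum at the reactant end of the path in the gas phase comes to 7.6 kcal/mol at B3LYP-D3(BJ)/def2-SVP, 13.9 kcal/mol at M06-2X/6-31G(d), 10.9 kcal/mol at PBE0-D3(BJ)/def2-SVP, 15.8 kcal/mol at PBE0-D3(BJ)/def2-TZVP and 19.1 kcal/mol at ωB97M-V/def2-TZVP. The blind forecast of 22.0 kcal/mol for the barrier in free energy (low modes after Grimme, 1 M) above the minimum at the reactant end of the path at ωB97M-V/def2-TZVP//B3LYP-D3(BJ)/def2-SVP in the gas phase was 2.9 kcal/mol too high.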